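How high is the barrier for this motion? We put the molecule on the board first: `COc1cc(NC(=O)c2ccc(C3CCCCC3)cc2)ccc1[O:5][N:3]1[CH2:2][CH2:7][N:1]([CH2:4]C)[CH2:6][CH2:8]1`. Behind both geometries and energies stands a neural network potential, OrbMol v2. We read a saturated ring with N1 and N3 facing each other across it, linked through C2-C7 on one side and C6-C8 on the other. N3 carries O5, and O5 carries a benzene ring with a methoxy group beside it and, opposite O5, an amide nitrogen leading to a second benzene ring that ends in a cyclohexyl group. N1 carries an ethyl group through C4. The moving part is the ring itself, C7-C2-N3-C8-C6-N1. The step is a piperazine ring passing out of its chair. O5 on N3 is axial and C4 on N1 is equatorial in the starting chair. A chair with an axial group need not be the lower of the ring's two chairs.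

The forecaster began from the torsional toll: the ring atoms had to pass through a half-chair-like region with several ring bonds almost eclipsed, and that cost was taken to dominate, with plain cyclohexane as the reference. The ring nitrogens were thought to trim this cost, as they carried no hydrogens to eclipse, had shorter bonds to carbon and could adjust their shape during the motion. The axial O5 on N3 counted most: it made the starting chair something other than the best chair, with mild crowding from the syn-axial hydrogens on the C6 and C7 side, although oxygen was small and the N3-O5 bond tolerated the position. The twist form was expected to relieve those contacts, lifting the start and pulling both barrier and end energy down a little. The aryl group was pictured rotating to keep the torsion about N3-O5 favourable for the lone pairs there. The equatorial ethyl on N1 was written off as a spectator, and the methoxy and the distant amide end as almost without effect apart from faint dispersion contacts. The forecaster settled on a barrier somewhat under that of cyclohexane and a twist-boat somewhat under its cyclohexane value above the start.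

The measure is gas-phase electronic energy, from the starting minimum, unless said otherwise. The ring faces a climb of 11.0 kcal/mol in electronic energy to the saddle point and a barrier of 11.3 kcal/mol in free energy at 298 K, low modes after Grimme. The barrier belongs to a single starting conformer. On the barrier in electronic energy the forecaster gave 9.0 kcal/mol, which is 2.0 kcal/mol too low. We check the nitrogens next. At the top the total of the bond angles around N1 comes to 350°; it is about 335° in the chair and about 345° in the boat-like form. The angle sum at N3 reads 323° at the top, against about 320° in the chair and about 325° in the boat-like form. The potential was built to copy ωB97M-V in def2-TZVPD. Then we follow the ring onward. The two minima are a chair and a boat-like form. The second minimum sits 8.6 kcal/mol above the first in electronic energy. In free energy at 298 K the end lies at 8.6 kcal/mol against the start. The guess for end minus start in electronic energy, 4.5 kcal/mol, proved 4.1 kcal/mol too low. We also read off 2.4 kcal/mol in electronic energy for the reverse step. This is the first leg of a ring inversion; the way on to the other chair was not computed.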